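`C[C:5](C)([S@+:3]([CH2-:9])[c:8]1ccc([N+](=O)[O-])cc1)[CH3:6]`

The sulfur S3 carries a formal positive charge and three carbon groups. The reaction as drawn is `C[C:5](C)([S@+:3]([CH2-:9])[c:8]1ccc([N+](=O)[O-])cc1)[CH3:6]>>O=[N+]([O-])c1cc[c:8]([S:3][CH3:9])cc1.C[C:5](C)=[CH2:6]`. As drawn, from left to right, this step is an alpha',beta elimination of a free sulfonium ylide over five centres, the ylide carbon taking the beta hydrogen, giving an alkene and a sulfide.

The left side is one molecule, `C[C:5](C)([S@+:3]([CH2-:9])[c:8]1ccc([N+](=O)[O-])cc1)[CH3:6]`. On S3 stand three carbons. C9 is a methylene carbon with a formal negative charge, bonded directly to the positive sulfur. C5 is the central carbon of a tert-butyl group. C8 is a carbon of a benzene ring that has a nitro group para to it. C5 bears two methyl groups and C6, a third methyl carbon, and H6 is one of the three hydrogens on C6. Read along the bonds, the reacting atoms make a chain: H6 on C6, C6 on C5, C5 on S3, S3 on C9. In the step, H6-C6 breaks, H6-C9 forms, C5-S3 breaks, and C6-C5 rises to a double bond.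

The right side has two molecules. In the sulfide `[CH3:9][S:3][c:8]1ccc([N+](=O)[O-])cc1`, S3 is neutral and bears C8 and C9, and C9 is a neutral methyl carbon that holds the former H6. In the alkene `[CH2:6]=[C:5](C)C`, C5 bears two methyl groups and C6 is a methylene end.

Both barriers start from the reactant at its lowest located minimum; B3LYP-D3(BJ)/def2-SVP, gas phase, is the level of geometries, harmonic frequencies and energies alike; in this class one molecule passes through the saddle point. A barrier with zero-point energy is the electronic barrier plus the change in the energy that vibrations retain at absolute zero. The correction of -2.1 kcal/mol carries this step's electronic barrier, 8.9 kcal/mol, to the barrier with zero-point energy, 6.8 kcal/mol. 62 of this class's steps give a median correction of -2.2 kcal/mol; their middle four fifths span -2.4 kcal/mol to -1.9 kcal/mol; the step told here lies inside that range. Expect a further step's barrier with zero-point energy to be its electronic barrier less 2.2 kcal/mol, with a margin of 0.3 kcal/mol, as in at least four of five counted steps of the class. Here: 8.9 kcal/mol less 2.2 kcal/mol leaves 6.7 kcal/mol, against 6.8 kcal/mol computed: 0.1 kcal/mol apart, inside the margin. This step's electronic barrier is better taken from ωB97M-V/def2-TZVP, which on the same geometries gives 20.0 kcal/mol.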